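`[BH3-:1][NH3+:7].C[C:5](C)=[N:2]c1cc(F)cc(F)c1>>[BH2:1][NH2:7].C[CH:5](C)[NH:2]c1cc(F)cc(F)c1`

`[BH3-:1][NH3+:7].COC(=O)C[N:2]=[C:5](C)C>>[BH2:1][NH2:7].COC(=O)C[NH:2][CH:5](C)C`

One class holds both reactions shown: taken from left to right as drawn, either one is a transfer of two hydrogens from an amine borane to an imine.

Common to the 3,5-difluorophenyl member and the (methoxycarbonyl)methyl member is the amine borane on the left-hand side, in which B1 is bonded to N7, B1 carries H1 among its hydrogens and N7 carries H7. Also common is the imine carbon C5, which bears two methyl groups and is double-bonded to N2. Each right-hand side holds two molecules: a boron-nitrogen molecule with two hydrogens on B1 and two on N7, and a secondary amine in which N2 carries the former H7 and C5 carries the former H1. Two bonds are new on the right-hand side: H7-N2 forms and H1-C5 forms. Two are gone: H7-N7 breaks and B1-H1 breaks. C5-N2 drops to a single bond. The one group that is changed stands directly on N2, an atom whose bonds change, on both sides of each reaction. In the 3,5-difluorophenyl member, a ring carbon is bonded to N2, and the two fluorines stand further off, at the meta positions of the ring. In the (methoxycarbonyl)methyl member, a methylene carbon is bonded to N2, and the ester group stands on that carbon, further off from N2.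

The structures of reactants and products were optimised once, at B3LYP-D3(BJ)/def2-SVP, and their harmonic frequencies come from that level too; reaction energies are ranked with their signs, the more negative being the lower, and not ranked at 1.0 kcal/mol or less apart; the reaction energies compared come from the single level B3LYP-D3(BJ)/def2-SVP, for the gas phase; either member's reaction energy is a difference between the separate, relaxed molecules of the two sides: right-hand side less left-hand side; in the free energies the temperature is 298.15 K and each molecule is an ideal gas at 1 atm.

The 3,5-difluorophenyl member has a reaction energy of -30.0 kcal/mol in electronic energy, the (methoxycarbonyl)methyl member one of -27.9 kcal/mol; the 3,5-difluorophenyl member's reaction energy is the lower of the two, by 2.1 kcal/mol.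

In free energy the reaction energy of the 3,5-difluorophenyl member is -27.0 kcal/mol and that of the (methoxycarbonyl)methyl member -25.6 kcal/mol; the difference comes to 1.4 kcal/mol, and the lower value belongs to the 3,5-difluorophenyl member.

The difference, the (methoxycarbonyl)methyl member's reaction energy less the 3,5-difluorophenyl member's, is itself a reaction energy: that of a formal exchange, the (methoxycarbonyl)methyl member's reaction run forwards and the 3,5-difluorophenyl member's run backwards.

Between electronic energy and free energy the shifts in reaction energy are +3.0 kcal/mol for the 3,5-difluorophenyl member, +2.3 kcal/mol for the (methoxycarbonyl)methyl member: the difference goes from +2.1 kcal/mol to +1.4 kcal/mol, a change of 0.7 kcal/mol.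

Within the class (151 counted pairs from 125 reactions), the median shift of a reaction energy is 2.0 kcal/mol in size, the median change of a difference 0.4 kcal/mol; eight in ten differences change by 0.8 kcal/mol or less; of 95 pairs with a lower member in electronic energy, that member is still the lower in free energy in 83, the other one in none, and the call is too close in 12; this pair was itself counted.

If a further pair from the class is to be judged, take the difference in free energy to be its value in electronic energy: within 0.8 kcal/mol of that value eight times out of ten; the lower member stays the lower in 83 of 95 pairs that can be ranked; single reaction energies are shifted at least twice as much, 2.0 kcal/mol against 0.4 kcal/mol in the median; the accuracy of the harmonic treatment is not what these counts test.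

For this pair the rule is off by 0.7 kcal/mol, a miss within the 0.8 kcal/mol that covers eight pairs in ten; the 3,5-difluorophenyl member stays the lower member, in electronic energy and in free energy.

How often such an estimate holds was counted on some computed cases of the class; for further cases it may hold less often.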